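`O/[CH:7]=[C:9](/O)[C:2](=[O:6])[NH:4]O`

Question: for the shift of the hydroxylamino nitrogen N4 from C2 to C7 in `O=C(NO)/C(O)=C\O`, what did a forecast from the structures alone say about the barrier, the two nitrogen-carbon distances and the position of the transition state, and what does the calculation give for each?

The forecaster could see the drawn reactant, the drawn product `O=C=C(O)C(O)NO`, the bonds that change, and the method and medium that were asked for. It could see no energy, no length and no bond order. The labelled reaction is `O/[CH:7]=[C:9](/O)[C:2](=[O:6])[NH:4]O>>O[CH:7]([C:9](O)=[C:2]=[O:6])[NH:4]O`. As drawn, N4 is bonded to the carbonyl carbon C2 in the reactant. C2 is joined to C9, and C9 to C7, which carries a hydroxyl group. In the product N4 sits on C7, which now has four single bonds, and C2 stands between C9 and O6 with a double bond to each. So N4-C7 forms and N4-C2 breaks. C9-C7 drops to a single bond, and C2-C9 rises to a double bond. The reacting atoms N4, C2, C9 and C7 form a ring of four atoms at the transition state.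

The forecaster reasoned that the amide bond should be costly to cleave. It thought that the hydroxyl group on C7 would push electron density toward that carbon, so that C7 should be a poor acceptor for the incoming nitrogen. The forecaster argued that a nitrogen bridging two carbons across a four-membered array would have poor orbital overlap. From these points it expected the barrier to be high. The forecaster judged the product to lie above the reactant in energy, and it inferred that the transition state should look like the product. It therefore expected the amide bond to be substantially stretched at the saddle point. The new nitrogen-carbon bond should, in the forecaster's view, already be fairly short, though it guessed this forming bond would still be slightly the longer of the two.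

Now the calculation, beginning with the geometry. The optimised saddle point has a single imaginary frequency of 429i cm-1, and it shows N4-C7 at 1.98 Å at the transition state. For the forming bond, the forecast of 2.05 Å for N4-C7 came out 0.07 Å too long, which counts as a hit. The amide bond starts as N4-C2 at 1.40 Å at the reactant end of the path, and the saddle point carries N4-C2 at 1.50 Å at the transition state. The forecast of 1.95 Å for N4-C2 came out 0.45 Å too long.

The next question is how far each bond has come. A convention is needed here: by bond order is meant the Wiberg bond order in the IAO basis, by charge the IAO charge, at B3LYP-D3(BJ)/def2-SVP. In these terms N4-C7 has made 44% of its change in bond order at the transition state, and N4-C2 has made 22% of its change in bond order. On average the two forming and breaking bonds stand at 33% of their change in bond order. On where the saddle point lies along the path: the blind forecast that the transition state would be late does not hold: the transition state is early.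

What remains is the height of the climb. As to the convention for energies, barriers are counted from the minimum at the reactant end of the path; unless something else is named they are given in electronic energy, in the gas phase, at ωB97M-V/def2-TZVP//B3LYP-D3(BJ)/def2-SVP. Two other functionals were applied to the same geometries. One yields a 52.9 kcal/mol barrier in electronic energy above the minimum at the reactant end of the path at B3LYP-D3(BJ)/def2-SVP in the gas phase. Another yields a 53.3 kcal/mol barrier in electronic energy above the minimum at the reactant end of the path at M06-2X/def2-TZVP//B3LYP-D3(BJ)/def2-SVP in the gas phase. The reference value of this answer is a 51.7 kcal/mol barrier in electronic energy above the minimum at the reactant end of the path at ωB97M-V/def2-TZVP//B3LYP-D3(BJ)/def2-SVP in the gas phase. Regarding that height, the blind forecast of 48.0 kcal/mol for the barrier in electronic energy above the minimum at the reactant end of the path at ωB97M-V/def2-TZVP//B3LYP-D3(BJ)/def2-SVP in the gas phase came out 3.7 kcal/mol too low.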